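`CCOC(=O)[C:9]([CH2:4][CH2:7][CH:1]=[CH2:8])=[CH2:6]`

On paper this is a plain substrate. The ester group sits on C9, which carries the methylene end C6 by a double bond and is joined on its other side to C4. C4 is linked to C7, C7 to C1, and C1 carries a second methylene end, C8, by a double bond. The reaction as drawn is `CCOC(=O)[C:9]([CH2:4][CH2:7][CH:1]=[CH2:8])=[CH2:6]>>CCOC(=O)[C:9](=[CH2:4])[CH2:6][CH2:8][CH:1]=[CH2:7]`. C8-C6 forms and C7-C4 breaks. C1-C7 rises to a double bond, C4-C9 rises to a double bond, C8-C1 drops to a single bond and C9-C6 drops to a single bond. The ester group stays on C9, which now carries C4 as its methylene end. C1 now carries C7 as its methylene end. At the transition state the reacting atoms form a ring of six atoms in a boat shape.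

As drawn, from left to right, this step is a Cope rearrangement.

The forecaster reasoned that the two ends are the same molecule with the labels moved. It expected a central transition state for that reason. The forecaster thought the ester group on C9 would stabilize partial radical character at that carbon. That should give a tighter transition state, with C8-C6 changing before C7-C4. The forecaster judged the barrier from that of the parent boat, with a reduction for the ester. Both bond changes should still belong to a single concerted event with no intermediate.

Now to the calculation: what follows is electronic energy at B3LYP-D3(BJ)/def2-SVP in the gas phase wherever nothing else is named, with each barrier counted from the minimum at the reactant end of the path. Bond orders are Wiberg bond orders in the IAO basis.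

Watch C8-C6 and C7-C4: at 4% of the stretch of the path in which the bonds change the electronic energy at B3LYP-D3(BJ)/def2-SVP in the gas phase is 18.1 kcal/mol above the minimum at the reactant end of the path, with C8-C6 at 2.58 Å (bond order 0.05), C7-C4 at 1.65 Å (0.91).

Where does the transition state lie? The transition state comes at 50% of the stretch of the path in which the bonds change. The blind forecast that the transition state would be central holds: judged by how far the bond changes have come at the transition state, 50% on average (under 40% early, over 60% late), the transition state is central; the per cent of the stretch says where it lies on the way, which is another measure.

How high is that saddle point? The calculation gives a 44.3 kcal/mol barrier in electronic energy above the minimum at the reactant end of the path at ωB97M-V/def2-TZVP//B3LYP-D3(BJ)/def2-SVP in the gas phase. The path's own profile has a 38.5 kcal/mol barrier in electronic energy above the minimum at the reactant end of the path at B3LYP-D3(BJ)/def2-SVP in the gas phase. The blind forecast of 40.0 kcal/mol for the barrier in electronic energy above the minimum at the reactant end of the path at B3LYP-D3(BJ)/def2-SVP in the gas phase came out 1.5 kcal/mol too high, which counts as a hit.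

Do the two bonds change together or one after the other? C8-C6 reaches half of its change at 54% of the stretch of the path in which the bonds change, and C7-C4 reaches half of its change at 46% of that stretch. On the sequence: the blind forecast that C8-C6 would change before C7-C4 along the path has the numbers leaning against it: they put C7-C4 ahead, though not by enough on every measure for a firm call.

As for the form of the path, the forecast that the path would run in one stage holds: the path has a single stage.

Now C8-C6 and C7-C4 again: at 97% of the stretch of the path in which the bonds change the electronic energy at B3LYP-D3(BJ)/def2-SVP in the gas phase is 18.6 kcal/mol above the minimum at the reactant end of the path, with C8-C6 at 1.65 Å (bond order 0.91), C7-C4 at 2.59 Å (0.05). At 97% of that stretch the path is not yet at its end: the energy there lies 17.9 kcal/mol above the minimum at the product end of the path. The two minima differ by a reaction energy in electronic energy between the minima at the two ends of the path at B3LYP-D3(BJ)/def2-SVP in the gas phase that comes to 0.7 kcal/mol.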